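Question: for the fragmentation `C[CH:1](C)[CH2:9][O:7][CH3:4]>>[O:7]=[CH2:4].C[C:1](C)=[CH2:9].[H][H]`, how does the barrier move when the energies are taken at other levels on the optimised structures?

Answer. Three bonds are given up as the ether `[CH3:4][O:7][CH2:9][CH:1](C)C` comes apart: C1-H1 breaks, O7-C9 breaks and C4-H4 breaks. One bond is made, H4-H1, which forms between the two hydrogen atoms set free and leaves as `[H][H]`. In the drawn structures C9-C1 rises to a double bond, giving `[CH2:9]=[C:1](C)C`. Likewise C4-O7 rises to a double bond, giving `[CH2:4]=[O:7]`. C1 carries two methyl groups and H1. It is joined to the methylene C9, which is joined to O7, and O7 is joined to the methyl carbon C4 that bears H4. Counting round H1, C1, C9, O7, C4 and H4, the reacting atoms at the saddle point form a ring of six atoms. All six changes belong to the same step.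

The saddle point and the minima on both sides of it were optimised at B3LYP-D3(BJ)/def2-SVP in the gas phase. Each other level enters as a single point on those structures. Two things are open. By what amount does the barrier move when the energy is taken at each of the other two levels? How high is the barrier at each of the three?

An energy needs its convention stated beforehand: barriers are counted from the minimum at the reactant end of the path; unless something else is named they are given in electronic energy, in the gas phase, at B3LYP-D3(BJ)/def2-SVP.

The shifts come next, beginning with the level that keeps the basis set of the optimisation. The calculation gives that, in electronic energy in the gas phase, the change from B3LYP-D3(BJ)/def2-SVP to B3LYP/def2-SVP//B3LYP-D3(BJ)/def2-SVP raises the barrier, counted from the minimum at the reactant end of the path, by 1.2 kcal/mol. For the remaining level the calculation gives that, in electronic energy in the gas phase, the change from B3LYP-D3(BJ)/def2-SVP to M06-2X/def2-TZVP//B3LYP-D3(BJ)/def2-SVP raises the barrier, counted from the minimum at the reactant end of the path, by 8.9 kcal/mol.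

Now the barriers themselves, in the same order of levels. For the level of the optimisation the calculation gives a barrier of 74.9 kcal/mol in electronic energy above the minimum at the reactant end of the path at B3LYP-D3(BJ)/def2-SVP in the gas phase. The next single point yields a barrier of 76.1 kcal/mol in electronic energy above the minimum at the reactant end of the path at B3LYP/def2-SVP//B3LYP-D3(BJ)/def2-SVP in the gas phase. The remaining single point yields a barrier of 83.9 kcal/mol in electronic energy above the minimum at the reactant end of the path at M06-2X/def2-TZVP//B3LYP-D3(BJ)/def2-SVP in the gas phase.

The reaction energies are a separate matter and are taken in that order as well. The calculation gives a reaction energy of 43.3 kcal/mol in electronic energy between the minima at the two ends of the path at B3LYP-D3(BJ)/def2-SVP in the gas phase. Next comes a reaction energy of 42.1 kcal/mol in electronic energy between the minima at the two ends of the path at B3LYP/def2-SVP//B3LYP-D3(BJ)/def2-SVP in the gas phase. The series closes with a reaction energy of 43.4 kcal/mol in electronic energy between the minima at the two ends of the path at M06-2X/def2-TZVP//B3LYP-D3(BJ)/def2-SVP in the gas phase.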